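Which bonds change in this step, and what margin belongs on the barrier of a further step of its class? In the reaction `C[C:8]([CH3:10])=[C:3](C)[CH-:1][N+:4]#[C:5]c1ccco1>>C[C:8](=[CH2:10])/[C:3](C)=[CH:1]\[N:4]=[CH:5]\c1ccco1`, a furan ring sits on C5, two methyl groups sit on C8, one of them being C10, and a third methyl group sits on C3.

The step drawn here, read from left to right, is a [1,6] shift of hydrogen from a methyl group, cis to the dipole on the far carbon of the vinyl group, to the nitrile carbon of a C-vinyl nitrile ylide, giving a 2-azatriene.

The reactant `C[C:8]([CH3:10])=[C:3](C)[CH-:1][N+:4]#[C:5]c1ccco1` has a formal negative charge on C1, which carries one hydrogen, and a formal positive charge on N4, which is joined by a triple bond to C5. C5 bears no hydrogen in this structure, while C8 and C3 share a double bond. The C10-H10 bond breaks and the H10-C5 bond forms. In the same step, C10-C8 rises to a double bond, C8-C3 drops to a single bond and C3-C1 rises to a double bond. The product `C[C:8](=[CH2:10])/[C:3](C)=[CH:1]\[N:4]=[CH:5]\c1ccco1` carries no formal charges: C10 is a terminal methylene carbon, and C5 bears the former H10, the furan ring and a double bond to N4.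

Harmonic frequencies, geometries and energies all come from B3LYP-D3(BJ)/def2-SVP, gas phase; both barriers are heights above the reactant at its lowest located minimum; throughout this class one molecule passes through the saddle point. A barrier with zero-point energy is the electronic barrier plus the change in the energy that vibrations retain at absolute zero. In electronic energy the barrier is 12.5 kcal/mol, with zero-point energy 10.2 kcal/mol: this step's correction comes to -2.3 kcal/mol. Over 166 counted steps of the class: a median correction of -2.2 kcal/mol, -2.5 kcal/mol to -2.0 kcal/mol for four in five; this step's correction lies inside that range. The electronic barrier of a further step, lowered by 2.2 kcal/mol, estimates the barrier with zero-point energy; the margin, 0.3 kcal/mol, was enough for at least four in five counted steps. What the median correction gives here, 10.3 kcal/mol, misses the computed 10.2 kcal/mol by 0.1 kcal/mol: inside the margin.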